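Let us look at what is on the board: `[N-:3]=[N+:6]=[O:4].C/[CH:9]=[CH:1]\[N+](=O)[O-]>>C[C@H:9]1[O:4][N:6]=[N:3][C@H:1]1[N+](=O)[O-]`. C1 bears the nitro group and C9 bears the methyl group, and these two carbons share a double bond. On the other molecule, N3 and O4 are the two ends of a three-atom chain, with N6 between them. The step drawn here, read from left to right, is a 1,3-dipolar cycloaddition of nitrous oxide to an alkene. Two bonds form, O4-C9 and N3-C1. C9-C1 drops to a single bond, and O4-N6 drops to a single bond. The product ring has five atoms.

How high should the climb be? The forecaster reasoned that this dipole would be a reluctant partner. It thought that bending the linear chain into a cyclic arrangement would cost a great deal. It judged that this distortion would dominate the barrier. The forecaster mistakenly thought that the nitro group on C1 should help the attack of N3 on that carbon, though a nitro group makes the far carbon, C9, the electrophilic one. It also thought that the methyl group on C9 should suit O4, but these effects were expected to trim the barrier only slightly.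

For the reaction energy, the forecaster reasoned that trading two pi bonds for two sigma bonds should pay. It also reasoned that the chain would give up much of its stabilisation in a ring holding a weak nitrogen-oxygen single bond. It concluded that the product would lie below the separated molecules.

Now we need an energy, and what follows is electronic energy at ωB97M-V/def2-TZVP on geometries from B3LYP-D3(BJ)/def2-SVP in the gas phase, with each barrier counted from the separated molecules, wherever nothing else is named. The calculation finds a 29.6 kcal/mol barrier above the separated molecules, in electronic energy at ωB97M-V/def2-TZVP//B3LYP-D3(BJ)/def2-SVP in the gas phase. The blind forecast of 29.0 kcal/mol for the barrier in electronic energy above the separated molecules at ωB97M-V/def2-TZVP//B3LYP-D3(BJ)/def2-SVP in the gas phase came out 0.6 kcal/mol too low, which counts as a hit.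

Let us walk through the kinds of energy. Including zero-point energy, we reach a 30.5 kcal/mol barrier above the separated molecules, in electronic energy with zero-point energy at ωB97M-V/def2-TZVP//B3LYP-D3(BJ)/def2-SVP in the gas phase. For the enthalpy we write a 29.7 kcal/mol barrier above the separated molecules, in enthalpy at ωB97M-V/def2-TZVP//B3LYP-D3(BJ)/def2-SVP in the gas phase. The harmonic free energy brings a 41.8 kcal/mol barrier above the separated molecules, in free energy (harmonic, 1 atm) at ωB97M-V/def2-TZVP//B3LYP-D3(BJ)/def2-SVP in the gas phase.

Grimme's treatment of low modes gives each vibration an entropy between that of a harmonic oscillator and that of a free rotor, the softer the vibration the closer to the rotor, while zero-point energy and enthalpy stay harmonic. That treatment yields a 41.8 kcal/mol barrier above the separated molecules, in free energy (low modes after Grimme, 1 atm) at ωB97M-V/def2-TZVP//B3LYP-D3(BJ)/def2-SVP in the gas phase. With the standard state changed, the harmonic free energy shows a 39.9 kcal/mol barrier above the separated molecules, in free energy (harmonic, 1 M) at ωB97M-V/def2-TZVP//B3LYP-D3(BJ)/def2-SVP in the gas phase. The low-mode treatment then shows a 39.9 kcal/mol barrier above the separated molecules, in free energy (low modes after Grimme, 1 M) at ωB97M-V/def2-TZVP//B3LYP-D3(BJ)/def2-SVP in the gas phase.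

Next we turn to the level of theory, and the barrier in electronic energy above the separated molecules in the gas phase, always with the saddle point and the minima on both sides as optimised at B3LYP-D3(BJ)/def2-SVP, comes to 25.4 kcal/mol at B3LYP-D3(BJ)/def2-SVP, 28.2 kcal/mol at B3LYP/6-31G(d), 23.3 kcal/mol at B3LYP-D3(BJ)/6-31G(d), 27.3 kcal/mol at M06-2X/6-31G(d) and 29.6 kcal/mol at ωB97M-V/def2-TZVP. Taking these one at a time, going from B3LYP-D3(BJ)/def2-SVP to B3LYP/6-31G(d)//B3LYP-D3(BJ)/def2-SVP, in electronic energy in the gas phase, raises the barrier, counted from the separated molecules, by 2.8 kcal/mol. In the same way, going from B3LYP-D3(BJ)/def2-SVP to B3LYP-D3(BJ)/6-31G(d)//B3LYP-D3(BJ)/def2-SVP, in electronic energy in the gas phase, lowers the barrier, counted from the separated molecules, by 2.1 kcal/mol. Likewise, going from B3LYP-D3(BJ)/def2-SVP to M06-2X/6-31G(d)//B3LYP-D3(BJ)/def2-SVP, in electronic energy in the gas phase, raises the barrier, counted from the separated molecules, by 1.9 kcal/mol.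

Where does the step lead? The blind forecast of -18.0 kcal/mol for the reaction energy in electronic energy between the separate, relaxed molecules of the two sides at ωB97M-V/def2-TZVP//B3LYP-D3(BJ)/def2-SVP in the gas phase came out 8.9 kcal/mol too low. The calculation assigns the step a -9.1 kcal/mol reaction energy between the separate, relaxed molecules of the two sides, in electronic energy at ωB97M-V/def2-TZVP//B3LYP-D3(BJ)/def2-SVP in the gas phase. The path itself has a -6.5 kcal/mol reaction energy between the minima at the two ends of the path, in electronic energy at ωB97M-V/def2-TZVP//B3LYP-D3(BJ)/def2-SVP in the gas phase. The path also carries a 0.4 kcal/mol reaction energy between the minima at the two ends of the path, in electronic energy at B3LYP-D3(BJ)/def2-SVP in the gas phase.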